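In `C=C(c1ccco1)/[CH:5]=[CH:8]\[CH:4]=[CH:6]/[CH3:7]>>C=C(c1ccco1)[CH2:5]/[CH:8]=[CH:4]\[CH:6]=[CH2:7]`, the bond H7-C5 forms and the bond H7-C7 breaks. Follow the chain of five carbons that joins these two ends: C5, C8, C4, C6, C7. In the reactant, C7 is a methyl carbon with three hydrogens, and C5 holds one hydrogen and is joined to the carbon that bears the furan ring and a methylene group. In the product, C7 holds two hydrogens and C5 holds two as well. H7 has passed from one end of the chain to the other.

What happens to the bonds between those ends? The reactant has three carbon-carbon double bonds outside the furan ring: the terminal one on the ring-bearing carbon, C8-C5 and C6-C4. The product also has three: that same terminal one, C4-C8 and C7-C6. As drawn, C7-C6 rises to a double bond and C4-C8 rises to a double bond. C6-C4 drops to a single bond, and C8-C5 drops to a single bond.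

The step drawn here, read from left to right, is a [1,5]-sigmatropic hydrogen shift.

Where do the geometries come from? The saddle point and the minima on both sides were optimised at B3LYP-D3(BJ)/def2-SVP. Every other level in this text is a single point on those geometries. Two questions remain open. How high does the saddle point stand above the reactant? And how far does that number differ from one level to another? The setting, unless another is named: electronic energy, B3LYP-D3(BJ)/def2-SVP, the gas phase, with a barrier measured from the reactant at its lowest located minimum.

What does each change of level do to the barrier? Take one other functional on the same basis set. There, going from B3LYP-D3(BJ)/def2-SVP to PBE0-D3(BJ)/def2-SVP//B3LYP-D3(BJ)/def2-SVP, in electronic energy in the gas phase, lowers the barrier, counted from the reactant at its lowest located minimum, by 1.8 kcal/mol.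

What if that functional is paired with the other basis set? In that case, going from B3LYP-D3(BJ)/def2-SVP to PBE0-D3(BJ)/def2-TZVP//B3LYP-D3(BJ)/def2-SVP, in electronic energy in the gas phase, moves the barrier, counted from the reactant at its lowest located minimum, by 0.6 kcal/mol: the two values count as about the same.

What remains is a third functional on that same basis set. For this one, going from B3LYP-D3(BJ)/def2-SVP to M06-2X/def2-TZVP//B3LYP-D3(BJ)/def2-SVP, in electronic energy in the gas phase, raises the barrier, counted from the reactant at its lowest located minimum, by 3.2 kcal/mol.

How high is the barrier itself at each of these levels? The step begins with a barrier that comes to 38.6 kcal/mol in electronic energy above the reactant at its lowest located minimum at B3LYP-D3(BJ)/def2-SVP in the gas phase. Next in the same order stands a barrier that comes to 36.8 kcal/mol in electronic energy above the reactant at its lowest located minimum at PBE0-D3(BJ)/def2-SVP//B3LYP-D3(BJ)/def2-SVP in the gas phase. After that comes a barrier that comes to 38.0 kcal/mol in electronic energy above the reactant at its lowest located minimum at PBE0-D3(BJ)/def2-TZVP//B3LYP-D3(BJ)/def2-SVP in the gas phase. The last of the four is a barrier that comes to 41.8 kcal/mol in electronic energy above the reactant at its lowest located minimum at M06-2X/def2-TZVP//B3LYP-D3(BJ)/def2-SVP in the gas phase.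

What separates the two ends of the step, the reactant and the product? The geometry's own level opens the series with a reaction energy of 3.0 kcal/mol in electronic energy between the reactant and the product, each at its lowest located minimum at B3LYP-D3(BJ)/def2-SVP in the gas phase. Next come a reaction energy of 3.3 kcal/mol in electronic energy between the reactant and the product, each at its lowest located minimum at PBE0-D3(BJ)/def2-SVP//B3LYP-D3(BJ)/def2-SVP in the gas phase and a reaction energy of 2.9 kcal/mol in electronic energy between the reactant and the product, each at its lowest located minimum at PBE0-D3(BJ)/def2-TZVP//B3LYP-D3(BJ)/def2-SVP in the gas phase. The series closes with a reaction energy of 2.1 kcal/mol in electronic energy between the reactant and the product, each at its lowest located minimum at M06-2X/def2-TZVP//B3LYP-D3(BJ)/def2-SVP in the gas phase.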